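In `FC(F)(F)[C@H:1]1[CH:9]=[N:3][CH2:7]1>>FC(F)(F)/[CH:1]=[CH:9]/[N:3]=[CH2:7]`, a trifluoromethyl group sits on C1 of the four-membered ring, beside one hydrogen. As drawn, from left to right, this step is a four-electron ring opening of a 1-azetine.

What surrounds the other reacting atoms? C1 is the stereocentre of the ring, with C9 and C7 as its two ring neighbours. C9 carries one hydrogen and is joined to N3 by the double bond of the ring. N3 bears neither hydrogen nor group, and its second ring neighbour is C7, a methylene carbon. The ring holds three carbons and one nitrogen, and the trifluoromethyl group is its one substituent.

Which bond is lost? C1-C7 breaks. This is the single bond that joins the methylene carbon to the carbon bearing the trifluoromethyl group, and the ring opens there.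

What becomes of the three ring bonds that remain? C1-C9 rises to a double bond. C9-N3 drops to a single bond. N3-C7 rises to a double bond. Every hydrogen stays on its carbon, and the trifluoromethyl group stays on C1.

What is new in the product? It is an open chain with a carbon-carbon double bond at one end and a carbon-nitrogen double bond at the other. C1, a stereocentre in the ring, is now a doubly bonded carbon, and as drawn its trifluoromethyl group and N3 stand trans across C1-C9. C7 is now a terminal methylene carbon on N3.

Counted from the reactant at its lowest located minimum: electronic energies, gas phase, geometries from B3LYP-D3(BJ)/def2-SVP throughout. Between B3LYP/def2-SVP and B3LYP-D3(BJ)/def2-SVP this step's barrier moves by +0.2 kcal/mol: from 34.1 kcal/mol to 34.3 kcal/mol. That move has a median of -0.3 kcal/mol in its class (328 steps computed alike) and runs from -1.3 kcal/mol to +0.3 kcal/mol in eight of ten: this step lies inside that span. A small median move, -0.3 kcal/mol: on a next step of this class computed alike allow for 1.0 kcal/mol around the barrier at B3LYP/def2-SVP with the median added: so near the sum came to the barrier at B3LYP-D3(BJ)/def2-SVP in eight of ten or more of these steps. This step's own sum, 33.8 kcal/mol, misses its barrier at B3LYP-D3(BJ)/def2-SVP by 0.5 kcal/mol: within the allowance.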